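Before any number, what does the drawing itself settle? The acetoxymethyl member runs as `Cl[C:8]1=[CH:6]C[CH:1]=[CH:9]1.CC(=O)OC[CH:5]=[O:4]>>CC(=O)OC[C@H:5]1[C@@H:6]2C[C@@H:1]([CH:9]=[C:8]2Cl)[O:4]1`, and the difluoromethyl member brings the aldehyde `[O:4]=[CH:5]C(F)F` to the same ring. That ring, `Cl[C:8]1=[CH:6]C[CH:1]=[CH:9]1`, carries its chlorine on C8, next to C6. The aldehyde offers C5 and O4. Two bonds form, C6-C5 and C1-O4. Which atom bears the varied group? It is C5, one end of a new bond, and nothing else differs between the members. The acetoxymethyl group sets an ester oxygen on the carbon attached to C5, and the difluoromethyl group sets two fluorines on that position.

What should this one change do? The forecaster reasoned that the barrier would depend on the energy of the carbonyl's empty orbital. The forecaster expected the two fluorines to pull that orbital down sharply. It expected a weaker pull from the acetoxymethyl group, and mistook that pull for a more remote one, though the ester oxygen is as many bonds from C5 as the fluorines are. It assumed a small extra cost for the acetoxymethyl group at the transition state. The forecaster expected the difluoromethyl member to have the lower barrier and guessed the size of the gap.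

What follows is electronic energy at ωB97M-V/def2-TZVP on geometries from B3LYP-D3(BJ)/def2-SVP in the gas phase, with each barrier counted from the separated molecules, wherever nothing else is named. The blind forecast that the difluoromethyl member would have the lower barrier holds: the barrier in electronic energy above the separated molecules at ωB97M-V/def2-TZVP//B3LYP-D3(BJ)/def2-SVP in the gas phase for the acetoxymethyl member, 16.5 kcal/mol, is higher than that for the difluoromethyl member, 12.6 kcal/mol. On the size of the gap, the blind forecast of 3.0 kcal/mol for the gap by which the difluoromethyl member would lie below the other, both barriers taken in electronic energy above the separated molecules at ωB97M-V/def2-TZVP//B3LYP-D3(BJ)/def2-SVP in the gas phase, came out 0.9 kcal/mol too small, which counts as a hit. Across the change of group on C5, the barrier in electronic energy above the separated molecules at ωB97M-V/def2-TZVP//B3LYP-D3(BJ)/def2-SVP in the gas phase of the acetoxymethyl member lies 3.9 kcal/mol above that of the difluoromethyl member. Is that ordering tied to one method? The barrier in electronic energy above the separated molecules at B3LYP-D3(BJ)/def2-SVP in the gas phase for the difluoromethyl member, 7.8 kcal/mol, is lower than that for the acetoxymethyl member, 12.0 kcal/mol.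

What do the transition states themselves look like? One convention comes in here: the bond orders are of Wiberg's kind, in the IAO basis, at B3LYP-D3(BJ)/def2-SVP. C5 carries the change. The next question concerns C6-C5 at each transition state. The calculation finds that the two members are about the same in the C6-C5 distance, the mean share of their change in bond order that the two forming bonds have made and the synchronicity, all at the transition state. What of C1-O4, the other new bond? In the optimised structures, C1-O4 at the transition state of the difluoromethyl member, 2.15 Å, is longer than that bond at the transition state of the acetoxymethyl member, 2.09 Å. Which bond has come further within each member? At the transition state of the difluoromethyl member, C6-C5 is further along than C1-O4, and at the transition state of the acetoxymethyl member, C6-C5 is further along than C1-O4. Where on the path does the saddle point sit? The transition state is central in both members. And where does the step end? The reaction energy in electronic energy between the separate, relaxed molecules of the two sides at ωB97M-V/def2-TZVP//B3LYP-D3(BJ)/def2-SVP in the gas phase for the difluoromethyl member, -19.1 kcal/mol, is lower than that for the acetoxymethyl member, -14.3 kcal/mol.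

Does the C1-O4 distance at the transition state go along with the barrier here?

In this pair the lower barrier in electronic energy above the separated molecules at ωB97M-V/def2-TZVP//B3LYP-D3(BJ)/def2-SVP in the gas phase goes with the longer C1-O4 distance at the transition state.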